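Start with what sits on the reacting atoms in the drawing, `CC[C:6]#[N+:7][CH2-:2].Cl[C:3]#[CH:9]>>CC[C:6]1=[N:7][CH2:2][C:3](Cl)=[CH:9]1`: an ethyl group stands on C6, N7 lies between C6 and the methylene end C2, chlorine stands on C3, and C9 carries one hydrogen. As drawn, from left to right, this step is a 1,3-dipolar cycloaddition of a nitrile ylide to an alkyne. Partner A is `[CH2-:2][N+:7]#[C:6]CC`, which bears C2, C6 and N7, and partner B is `[CH:9]#[C:3]Cl`, which bears C3 and C9. Two bonds have to form, C6-C9 and C2-C3. C9-C3 and C6-N7 are drawn triple on the left and double on the right. The product as drawn holds a five-membered ring.

What should decide how these two bonds grow? The forecaster reasoned that the anionic methylene end C2 would attack C3 through a high-lying orbital. It expected C2-C3 to lead because C6 would still have to rehybridize from linear toward trigonal. The transition state should then be clearly asynchronous with C2-C3 the short contact and C6-C9 the long one. The forecaster judged nitrile ylides to be very reactive dipoles and expected a low barrier here.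

How long are the two contacts at the saddle point? The optimised structure has 2.55 Å for C6-C9 and 2.49 Å for C2-C3 at the transition state. The forecast of 2.60 Å for C6-C9 is 0.05 Å longer than the calculated value and counts as a hit. The forecast of 2.25 Å for C2-C3 is 0.24 Å shorter than the calculated value. Is this a true saddle point, and what moves in it? The calculation finds a single imaginary frequency of 324i cm-1, and of the stretching of the two forming bonds in the imaginary mode, C2-C3 makes up 81%.

Length is one measure; how much bonding do the contacts carry? The bond orders are of Wiberg's kind, in the IAO basis and the charges are IAO charges, at B3LYP-D3(BJ)/def2-SVP. With that meaning fixed, the structure shows C6-C9 with a bond order of 0.18 at the transition state and C2-C3 with a bond order of 0.18. Does one of the new bonds run ahead? C6-C9 has covered 15% of the way to its product bond order, and C2-C3 has covered 18% of the way to its product bond order. The blind forecast that C2-C3 would be further along than C6-C9 at the transition state does not hold: at the transition state, C2-C3 and C6-C9 are about equally far along. The same structure has a synchronicity of 0.91 at the transition state. Where between the two ends does this point lie? The transition state is early, and the path runs in one stage. Which partner gives electrons at this point? Partner A has given up 0.14 e of charge at the transition state, and partner B has taken up 0.14 e of charge at the transition state.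

Now the climb, and first the convention behind every figure: the setting, unless another is named: electronic energy, ωB97M-V/def2-TZVP//B3LYP-D3(BJ)/def2-SVP, the gas phase, with a barrier measured from the complex of the two partners. How high is it? The calculation gives a barrier of 11.4 kcal/mol in electronic energy above the complex of the two partners at ωB97M-V/def2-TZVP//B3LYP-D3(BJ)/def2-SVP in the gas phase. The blind forecast of 8.0 kcal/mol for the barrier in electronic energy above the complex of the two partners at ωB97M-V/def2-TZVP//B3LYP-D3(BJ)/def2-SVP in the gas phase lies 3.4 kcal/mol under the calculated value. How much does the figure depend on the functional and basis? The barrier in electronic energy above the complex of the two partners in the gas phase, always with the saddle point and the minima on both sides as optimised at B3LYP-D3(BJ)/def2-SVP, comes to 9.9 kcal/mol at B3LYP-D3(BJ)/def2-SVP, 12.0 kcal/mol at B3LYP/6-31G(d), 9.1 kcal/mol at B3LYP-D3(BJ)/6-31G(d), 9.5 kcal/mol at PBE0-D3(BJ)/def2-TZVP and 11.4 kcal/mol at ωB97M-V/def2-TZVP. What does it cost to bend each partner into shape? The electronic distortion energy of partner A at B3LYP-D3(BJ)/def2-SVP in the gas phase, 7.7 kcal/mol, and that of partner B, 7.6 kcal/mol, are about the same. Set against that stands an electronic interaction energy of -10.3 kcal/mol between the two distorted partners at the transition state at B3LYP-D3(BJ)/def2-SVP in the gas phase. And where does the step end? The path closes on a reaction energy that comes to -100.5 kcal/mol in electronic energy between the minima at the two ends of the path at ωB97M-V/def2-TZVP//B3LYP-D3(BJ)/def2-SVP in the gas phase.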